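The bonds to be made and broken can be read from `C[N:5]([SiH3:2])[C:4](c1ccc(Cl)cc1)=[O:6]>>C/[N:5]=[C:4](\c1ccc(Cl)cc1)[O:6][SiH3:2]`: Si2-O6 forms and Si2-N5 breaks. The step drawn here, read from left to right, is a 1,3-shift of a silyl group from nitrogen to oxygen. The molecule on the left is an amide. Its carbonyl carbon, C4, carries a para-chlorophenyl ring, with the chlorine on the ring carbon para to the one joined to C4. C4 is double-bonded to O6, a terminal atom with C4 as its one partner, and single-bonded to N5. N5 has three neighbours, each through a single bond: C4, a methyl group and Si2. Si2 is the silicon of the silyl group and bears three hydrogens besides N5. The molecule on the right is a silyl imidate, an isomer of the amide, with the same atoms and no second molecule on either side of the arrow. In it, O6 is the link between C4 and Si2, through two single bonds. N5 has two neighbours, the methyl group and C4, and carries no silicon. N5-C4 rises to a double bond, and C4-O6 drops to a single bond. The geometries come from B3LYP-D3(BJ)/def2-SVP and stay the same at both levels; by reaction energy is meant the difference between the reactant and the product, each at its lowest located minimum; the energies are electronic, in the gas phase. The reaction energy of this step is 2.0 kcal/mol at M06-2X/def2-TZVP, 3.1 kcal/mol at ωB97M-V/def2-TZVP: the reaction energy shifts by +1.1 kcal/mol. In this class, with 198 steps counted, the median shift is +0.9 kcal/mol and eight of ten fall between +0.5 kcal/mol and +1.4 kcal/mol; among those counted, this step lies inside that span. On a further step of the class, the class's rule gives that step's reaction energy at ωB97M-V/def2-TZVP as the one at M06-2X/def2-TZVP plus 0.9 kcal/mol, with a margin of 0.5 kcal/mol, that span's farthest reach from its median; such a margin covers the move from one level to the other and says nothing of the error left at the second. For this step the rule yields 2.0 kcal/mol plus 0.9 kcal/mol, that is 2.9 kcal/mol; the value computed at ωB97M-V/def2-TZVP is 3.1 kcal/mol, 0.2 kcal/mol away, inside the margin.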